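A: One bond has to break in `N#Cc1cccc([C@H:6]2[CH:3]=[CH:9][S:4]2)c1>>N#Cc1cccc(/[CH:6]=[CH:3]/[CH:9]=[S:4])c1`: S4-C6. The four-membered ring as drawn runs C6, C3, C9, S4, and the benzene ring with the cyano group stands on C6. S4-C9 rises to a double bond, C3-C6 rises to a double bond, and C9-C3 drops to a single bond.

B: Which class of step is this?

A: The step drawn here, read from left to right, is a four-electron ring opening of a 2H-thiete.

B: And where do the structures come from?

A: The saddle point and the minima on both sides were optimised at B3LYP-D3(BJ)/def2-SVP. Every other level is a single point on those geometries.

B: Then some questions stay open. How high is the barrier at each level, and how far does each level stand from the geometry's own? What does the reaction energy come to at each?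

A: The level is B3LYP-D3(BJ)/def2-SVP in the gas phase, the energies are given in electronic energy and a barrier is counted from the reactant at its lowest located minimum, unless something else is named. Start there: the step has a barrier that comes to 16.0 kcal/mol above the reactant at its lowest located minimum, in electronic energy at B3LYP-D3(BJ)/def2-SVP in the gas phase. The step also has a reaction energy of -13.4 kcal/mol between the reactant and the product, each at its lowest located minimum, in electronic energy at B3LYP-D3(BJ)/def2-SVP in the gas phase.

B: Next comes the first single point. What does it give?

A: It gives a barrier that comes to 14.5 kcal/mol above the reactant at its lowest located minimum, in electronic energy at B3LYP/6-31G(d)//B3LYP-D3(BJ)/def2-SVP in the gas phase, with a reaction energy of -16.2 kcal/mol between the reactant and the product, each at its lowest located minimum, in electronic energy at B3LYP/6-31G(d)//B3LYP-D3(BJ)/def2-SVP in the gas phase.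

B: How far is that from the geometry's own level?

A: With B3LYP-D3(BJ)/def2-SVP as the reference, B3LYP/6-31G(d)//B3LYP-D3(BJ)/def2-SVP gives a barrier, counted from the reactant at its lowest located minimum, that is 1.5 kcal/mol lower, in electronic energy in the gas phase.

B: Now the next pair of single points, one after the other.

A: The first gives a barrier that comes to 20.1 kcal/mol above the reactant at its lowest located minimum, in electronic energy at PBE0-D3(BJ)/def2-SVP//B3LYP-D3(BJ)/def2-SVP in the gas phase, with a reaction energy of -8.2 kcal/mol between the reactant and the product, each at its lowest located minimum, in electronic energy at PBE0-D3(BJ)/def2-SVP//B3LYP-D3(BJ)/def2-SVP in the gas phase. With B3LYP-D3(BJ)/def2-SVP as the reference, PBE0-D3(BJ)/def2-SVP//B3LYP-D3(BJ)/def2-SVP gives a barrier, counted from the reactant at its lowest located minimum, that is 4.1 kcal/mol higher, in electronic energy in the gas phase. The second gives a barrier that comes to 20.5 kcal/mol above the reactant at its lowest located minimum, in electronic energy at PBE0-D3(BJ)/def2-TZVP//B3LYP-D3(BJ)/def2-SVP in the gas phase, with a reaction energy of -7.2 kcal/mol between the reactant and the product, each at its lowest located minimum, in electronic energy at PBE0-D3(BJ)/def2-TZVP//B3LYP-D3(BJ)/def2-SVP in the gas phase. With B3LYP-D3(BJ)/def2-SVP as the reference, PBE0-D3(BJ)/def2-TZVP//B3LYP-D3(BJ)/def2-SVP gives a barrier, counted from the reactant at its lowest located minimum, that is 4.5 kcal/mol higher, in electronic energy in the gas phase.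

B: That leaves the last pair of single points, again one after the other.

A: Here the first has a barrier that comes to 22.1 kcal/mol above the reactant at its lowest located minimum, in electronic energy at M06-2X/6-311+G(d,p)//B3LYP-D3(BJ)/def2-SVP in the gas phase, with a reaction energy of -8.3 kcal/mol between the reactant and the product, each at its lowest located minimum, in electronic energy at M06-2X/6-311+G(d,p)//B3LYP-D3(BJ)/def2-SVP in the gas phase. With B3LYP-D3(BJ)/def2-SVP as the reference, M06-2X/6-311+G(d,p)//B3LYP-D3(BJ)/def2-SVP gives a barrier, counted from the reactant at its lowest located minimum, that is 6.1 kcal/mol higher, in electronic energy in the gas phase. The second has a barrier that comes to 23.0 kcal/mol above the reactant at its lowest located minimum, in electronic energy at M06-2X/def2-TZVP//B3LYP-D3(BJ)/def2-SVP in the gas phase, with a reaction energy of -7.9 kcal/mol between the reactant and the product, each at its lowest located minimum, in electronic energy at M06-2X/def2-TZVP//B3LYP-D3(BJ)/def2-SVP in the gas phase. With B3LYP-D3(BJ)/def2-SVP as the reference, M06-2X/def2-TZVP//B3LYP-D3(BJ)/def2-SVP gives a barrier, counted from the reactant at its lowest located minimum, that is 7.0 kcal/mol higher, in electronic energy in the gas phase.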